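`O=[c:2]1[o:7][c:1](-c2ccc(C3CC3)cc2)[n:9][s:8]1`

C1-O7 and S8-C2 are the two bonds to find in the drawing of this step: `O=[c:2]1[o:7][c:1](-c2ccc(C3CC3)cc2)[n:9][s:8]1>>O=[C:2]=[O:7].c1cc([C:1]#[N+:9][S-:8])ccc1C1CC1`. As drawn, from left to right, this step is a loss of carbon dioxide from a 1,3,4-oxathiazol-2-one to a nitrile sulfide. The left side is one molecule, built on a five-membered ring of two carbons, one oxygen, one nitrogen and one sulfur, with a phenyl ring attached that carries a cyclopropyl group at the para position. C2 is the ring's carbonyl carbon: it holds its own doubly bonded oxygen and is tied into the ring through O7 and S8. C1 carries the phenyl ring, has a single bond to O7 and is drawn with a double bond to N9. The right side is two molecules. C1-O7 breaks, and S8-C2 breaks in the same step. These two cuts open the ring and release C2, O7 and the carbonyl oxygen as carbon dioxide, a small linear-drawn molecule of one carbon and two oxygens. C2-O7 rises to a double bond. C1-N9, drawn double on the left, is drawn triple in the other product. No pair of atoms that was apart on the left is joined on the right: both new multiple bonds lie between atoms that were already bonded. In the second product the chain runs from C1 through N9 to S8, which is the end atom. N9 carries a formal positive charge and S8 a formal negative one, and the reactant as drawn has neither. In this class one molecule becomes two; energies, geometries and harmonic frequencies alike come from B3LYP-D3(BJ)/def2-SVP, gas phase; a reaction energy here is the product side's energy less the reactant side's, taken between the separate, relaxed molecules of the two sides; free energies are for ideal gases at 298.15 K, each species at 1 atm. The electronic reaction energy of this step, 14.6 kcal/mol, becomes 0.5 kcal/mol in free energy: the correction amounts to -14.1 kcal/mol. One molecule ends as two, so vibration has turned into free motion: the entropy term alone comes to -12.7 kcal/mol; zero-point energy and thermal enthalpy make up the other -1.4 kcal/mol of the correction. Leaving the class aside and counting all 8,144 computed steps in which one molecule becomes two, none larger than 24 non-hydrogen atoms, around a median of -15.1 kcal/mol, four in five of the corrections lie from -17.1 kcal/mol to -13.3 kcal/mol; a step of an unknown class can go by this: take 15.1 kcal/mol off its electronic reaction energy, give or take 2.0 kcal/mol. The margin is too narrow for some kinds of splitting, though, which take off about 18 kcal/mol. Among 261 counted steps of this class the median correction is -14.0 kcal/mol; -14.4 kcal/mol to -13.8 kcal/mol holds four in five; the step told here stands inside that range. To estimate the reaction energy in free energy of a further step of this class, take 14.0 kcal/mol off its electronic reaction energy and allow 0.4 kcal/mol, that range's farthest reach from its median; such a margin covers the correction alone and says nothing of how accurate either reaction energy is. Worked on this step, the rule by the count of molecules gives -0.5 kcal/mol; computed: 0.5 kcal/mol; 1.0 kcal/mol apart, inside the count's margin of 2.0 kcal/mol. By the class's median, 14.6 kcal/mol less 14.0 kcal/mol, the estimate for this step is 0.6 kcal/mol: a gap of 0.1 kcal/mol to the computed 0.5 kcal/mol, inside the class's margin of 0.4 kcal/mol; here the class's rule comes nearer.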